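I start with what is drawn. One reactant is `C/[CH:1]=[NH+:3]\[CH2-:2]`. C1 bears a methyl group and one hydrogen, and it is doubly bonded to N3. N3 carries the formal positive charge and a hydrogen. C2 is a methylene end with the formal negative charge, bonded to N3. The other reactant is `N[CH2:5]O`. C5 holds an amino group and a hydroxyl group, and H5 is one of its hydrogens.

Now the product, `C[CH2:1][NH:3][CH2:2][CH:5](N)O`. I go through the bonds one at a time. C5-C2 forms. C1-H5 forms. C5-H5 breaks. C1-N3 drops to a single bond. The formal charges on N3 and C2 are gone in the product. So two molecules become one chain, and H5 changes its carbon in the same step.

What do I want to know? How high is the saddle point of this step? And how far does that number differ when other levels are put on the same optimised structures?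

I need a convention before any energy: the level is B3LYP-D3(BJ)/def2-SVP in the gas phase and the energies are given in electronic energy, unless something else is named; a barrier is counted from the separated molecules.

I take the geometry's own level as the reference. For this step the calculation finds a barrier in electronic energy above the separated molecules at B3LYP-D3(BJ)/def2-SVP in the gas phase that comes to 31.7 kcal/mol.

Next comes the level whose name stands closest to it. The single points there give a barrier in electronic energy above the separated molecules at B3LYP/def2-SVP//B3LYP-D3(BJ)/def2-SVP in the gas phase that comes to 37.4 kcal/mol. As for the shift, set against B3LYP-D3(BJ)/def2-SVP, B3LYP/def2-SVP//B3LYP-D3(BJ)/def2-SVP raises the barrier, counted from the separated molecules, by 5.7 kcal/mol, both in electronic energy in the gas phase.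

One level remains. Here the computed result is a barrier in electronic energy above the separated molecules at M06-2X/def2-TZVP//B3LYP-D3(BJ)/def2-SVP in the gas phase that comes to 38.4 kcal/mol. For its shift, set against B3LYP-D3(BJ)/def2-SVP, M06-2X/def2-TZVP//B3LYP-D3(BJ)/def2-SVP raises the barrier, counted from the separated molecules, by 6.6 kcal/mol, both in electronic energy in the gas phase.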